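In `[cH:3]1[cH:1][n:11][n:6][cH:2][n:9]1.C[Si](C)(C)O[CH:4]=[CH2:7]>>C[Si](C)(C)O[C@@H:4]1[C@H:1]2[CH:3]=[N:9][C@H:2]([N:6]=[N:11]2)[CH2:7]1` the bonds to be made are C1-C4 and C2-C7, and no link between two atoms is lost outright. The step drawn here, read from left to right, is a Diels-Alder reaction of an azine with an alkene. The azine `[cH:3]1[cH:1][n:11][n:6][cH:2][n:9]1` is a triazine, a six-membered ring that runs C3, C1, N11, N6, C2, N9, with one hydrogen on each of its three carbons. C1 and C2 stand opposite each other across this ring. The alkene `[CH2:7]=[CH:4]O[Si](C)(C)C` is trimethylsilyl vinyl ether: C4 carries one hydrogen and, through oxygen, the trimethylsilyl group, and C7 is a methylene end. The new bonds join C1 to the oxygen-bearing C4 and C2 to the methylene carbon C7. The product `C[Si](C)(C)O[C@H:4]1[CH2:7][C@@H:2]2[N:9]=[CH:3][C@H:1]1[N:11]=[N:6]2` is a bicyclic compound with C1 and C2 as its bridgeheads, linked by three bridges of two atoms each: C3-N9, N11-N6 and C4-C7. In this product N11-N6 rises to a double bond, and C3-N9 rises to a double bond. C4-C7 drops to a single bond, as do C1-N11, N6-C2, C3-C1 and C2-N9. Each reaction energy is taken between the separate, relaxed molecules of the two sides; the comparison is of electronic energies in the gas phase; the two levels differ in how the energy is computed, not in the structures: the geometries are those of B3LYP-D3(BJ)/def2-SVP. This step's reaction energy is -13.8 kcal/mol at B3LYP-D3(BJ)/def2-SVP and -16.2 kcal/mol at ωB97M-V/def2-TZVP; that is a shift of -2.4 kcal/mol. In this class, with 586 steps counted, the median shift is -3.8 kcal/mol and eight of ten fall between -5.1 kcal/mol and -2.7 kcal/mol; among those counted, this step lies over that span. On a further step of the class, take 3.8 kcal/mol off the value at B3LYP-D3(BJ)/def2-SVP, and the result estimates that step's reaction energy at ωB97M-V/def2-TZVP, allowing 1.3 kcal/mol (how far that span reaches from its median); what the margin covers is the shift's spread among the counted steps, not the error of either level. Applied to this step, the rule turns -13.8 kcal/mol into -17.6 kcal/mol (less 3.8 kcal/mol), against -16.2 kcal/mol at ωB97M-V/def2-TZVP, a gap of 1.4 kcal/mol, outside the margin.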